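Start with the hydroxy member, `[H]/N=[C:1](/[C:8](=O)O)[C:9](N)=[CH2:2]`. C8 is a carbonyl carbon bonded to the imine carbon C1. C1 is bonded to C9, which carries an amino group and a double bond to the methylene end C2. In the product `N=[C:1]=[C:9](N)[CH2:2][C:8](=O)O` the carbonyl unit sits on C2. Along the way C2-C8 forms and C8-C1 breaks, and the reacting atoms C1, C9, C2 and C8 make up a ring of four atoms at the transition state. The methyl member, `[H]/N=[C:1](/[C:8](C)=O)[C:9](N)=[CH2:2]`, goes to `C[C:8](=O)[CH2:2][C:9](N)=[C:1]=N` by the same shift. The one change is the group on C8 beside the carbonyl oxygen: a hydroxy group here, a methyl group there. It sits directly on the migrating atom, the one that takes part in both the new bond and the lost bond.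

The forecaster reasoned that the lone pair of the hydroxy group would feed into the carbonyl and leave C8 a poorer acceptor for the methylene end. It reasoned that an acetyl carbon should be engaged by C2 with greater ease while bridging the two ends. It thought that a contact of the acid hydrogen with a nearby nitrogen might steady the reactant of the hydroxy member and would be partly given up on the way. The forecaster expected the methyl member to have the lower barrier, and it judged that such donation effects should make for a moderate gap.

For the energies, the level is ωB97M-V/def2-TZVP//B3LYP-D3(BJ)/def2-SVP in the gas phase and the energies are given in electronic energy, unless something else is named; a barrier is counted from the minimum at the reactant end of the path. On which member: the blind forecast that the methyl member would have the lower barrier holds: the barrier in electronic energy above the minimum at the reactant end of the path at ωB97M-V/def2-TZVP//B3LYP-D3(BJ)/def2-SVP in the gas phase for the methyl member, 65.4 kcal/mol, is lower than that for the hydroxy member, 74.2 kcal/mol. The barrier in electronic energy above the minimum at the reactant end of the path at ωB97M-V/def2-TZVP//B3LYP-D3(BJ)/def2-SVP in the gas phase of the hydroxy member lies 8.8 kcal/mol above that of the methyl member. As to the size of the gap, the blind forecast of 3.0 kcal/mol for the gap by which the methyl member would lie below the other, both barriers taken in electronic energy above the minimum at the reactant end of the path at ωB97M-V/def2-TZVP//B3LYP-D3(BJ)/def2-SVP in the gas phase, came out 5.8 kcal/mol too small.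

Now the two transition states. For what follows, by bond order is meant the Wiberg bond order in the IAO basis, by charge the IAO charge, at B3LYP-D3(BJ)/def2-SVP. The changed group stands on C8, and the bonds to ask about are the two that C8 trades. In the calculation, C2-C8 is further along than C8-C1 at the transition state of the hydroxy member, and at the transition state of the methyl member, C8-C2 is further along than C1-C8. As to how evenly the bonds change, the synchronicity at the transition state of the methyl member, 0.83, is larger than that at the transition state of the hydroxy member, 0.66. On the migrating carbon itself, the charge on C8 at the transition state of the methyl member, 0.34 e, is more negative than that at the transition state of the hydroxy member, 0.47 e. Its old neighbour carries 0.06 e on C1 at the transition state of the hydroxy member and 0.08 e on C1 at the transition state of the methyl member. Along the path, the transition state is central in both members. Beyond that, the two members are about the same in the mean share of their change in bond order that the two forming and breaking bonds have made and the charge on C2, all at the transition state. At the product end, the reaction energy in electronic energy between the minima at the two ends of the path at ωB97M-V/def2-TZVP//B3LYP-D3(BJ)/def2-SVP in the gas phase for the methyl member, 14.0 kcal/mol, is higher than that for the hydroxy member, 11.3 kcal/mol.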